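Let us put the reactant on the board, `[H]/[N:9]=[CH:5]/[C:6](=[O:8])[O:2]C`, and read what sits where. N9 carries one hydrogen and is doubly bonded to C5. C5 carries a hydrogen and is joined to the ester carbon C6. C6 holds the carbonyl oxygen O8 and the methoxy oxygen O2, and O2 holds the methyl group.

Now the product, `C[O:2][NH:9][CH:5]=[C:6]=[O:8]`. The methoxy group has left C6 and sits on N9. So C6-O2 breaks and O2-N9 forms. In the drawing C5-N9 drops to a single bond and C6-C5 rises to a double bond, and we are left with a carbon chain doubly bonded on both sides of C6, with O8 at its end.

What does the saddle point look like? O2 has to reach from C6 across C5 to N9, and in the calculation O2, C6, C5 and N9 form a four-membered ring at the transition state, with C6-O8 outside that ring.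

The saddle point and the minima on both sides of it were optimised at B3LYP-D3(BJ)/def2-SVP; each other level is a single point on those geometries. Two questions stand open. How high is the climb for this methoxy shift? And how far does the number differ from one level to another?

A word on conventions as we write energies down: what follows is electronic energy at B3LYP-D3(BJ)/def2-SVP in the gas phase wherever nothing else is named, with each barrier counted from the minimum at the reactant end of the path.

For the geometry's own level we write a 90.8 kcal/mol barrier in electronic energy above the minimum at the reactant end of the path at B3LYP-D3(BJ)/def2-SVP in the gas phase. The end of the path comes with a reaction energy in electronic energy between the minima at the two ends of the path at B3LYP-D3(BJ)/def2-SVP in the gas phase that comes to 60.0 kcal/mol.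

Next we take the level with the same basis set. It yields a 91.2 kcal/mol barrier in electronic energy above the minimum at the reactant end of the path at B3LYP/def2-SVP//B3LYP-D3(BJ)/def2-SVP in the gas phase. As for the shift, set against B3LYP-D3(BJ)/def2-SVP, B3LYP/def2-SVP//B3LYP-D3(BJ)/def2-SVP moves the barrier, counted from the minimum at the reactant end of the path, by 0.4 kcal/mol, which counts as about the same, both in electronic energy in the gas phase. Between the two minima we have a reaction energy in electronic energy between the minima at the two ends of the path at B3LYP/def2-SVP//B3LYP-D3(BJ)/def2-SVP in the gas phase that comes to 59.8 kcal/mol.

Then the third level on our board. The calculation finds a 97.6 kcal/mol barrier in electronic energy above the minimum at the reactant end of the path at ωB97M-V/def2-TZVP//B3LYP-D3(BJ)/def2-SVP in the gas phase. The two ends of the path are separated by a reaction energy in electronic energy between the minima at the two ends of the path at ωB97M-V/def2-TZVP//B3LYP-D3(BJ)/def2-SVP in the gas phase that comes to 60.7 kcal/mol. For the barrier, set against B3LYP-D3(BJ)/def2-SVP, ωB97M-V/def2-TZVP//B3LYP-D3(BJ)/def2-SVP raises the barrier, counted from the minimum at the reactant end of the path, by 6.8 kcal/mol, both in electronic energy in the gas phase.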